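The groups on the reacting atoms are what I read first from this drawing: `CC[C:4]#[N+:8][O-:6].O=C1C=C(F)C(=O)[CH:1]=[CH:7]1>>CC[C:4]1=[N:8][O:6][C@H:1]2C(=O)C(F)=CC(=O)[C@@H:7]12`. The step drawn here, read from left to right, is a 1,3-dipolar cycloaddition of a nitrile oxide to an alkene.

The nitrile oxide `CC[C:4]#[N+:8][O-:6]` offers a three-atom unit, C4, N8 and O6, with an ethyl group on C4, a formal positive charge on N8 and a formal negative charge on O6. C4 is triply bonded to N8, and O6 is singly bonded to N8. Its partner `O=C1[CH:7]=[CH:1]C(=O)C(F)=C1` is a benzoquinone with one fluorine: a six-membered ring with two ring carbonyl groups and two carbon-carbon double bonds. The double bond that reacts is C7-C1, and each of its carbons carries one hydrogen. The other double bond carries the fluorine on one carbon and a hydrogen on the other. C1 and C7 each have a carbonyl carbon as ring neighbour. On the other side of the carbonyl next to C1 stands the fluorine-bearing carbon; on the other side of the carbonyl next to C7 stands the ring carbon with the hydrogen.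

Two bonds form: C4-C7 and O6-C1. C7-C1 drops to a single bond, and C4-N8 drops from triple to double. New in the product `CC[C:4]1=[N:8][O:6][C@H:1]2C(=O)C(F)=CC(=O)[C@@H:7]12` is a five-membered ring of C4, N8, O6, C1 and C7, fused to the six-membered ring through C7-C1. C4 keeps its ethyl group and now bears C7, C1 bears O6 and its hydrogen, and C7 bears C4 and its hydrogen. N8 and O6 carry no formal charge there. The fluorine-bearing double bond and both carbonyl groups are drawn unchanged.

The geometries come from B3LYP-D3(BJ)/def2-SVP; the barriers, electronic energies in the gas phase, count from the complex of the two partners. From the separated molecules this step's barrier at B3LYP-D3(BJ)/def2-SVP reads 1.8 kcal/mol; they first bind to a complex 11.6 kcal/mol below them, and from that complex the barriers here are counted. Keep basis-set superposition in mind: with a double-zeta basis, partners that sit close use each other's basis functions, so the complex and the saddle point both come out a few kcal/mol too low relative to the separated molecules. Between B3LYP-D3(BJ)/def2-SVP and B3LYP-D3(BJ)/def2-TZVP this step's barrier moves by +0.6 kcal/mol: from 13.4 kcal/mol to 14.0 kcal/mol. Among the 1,474 steps of its class computed alike the median move is +0.7 kcal/mol; between +0.1 kcal/mol and +1.2 kcal/mol lie eight of ten: this step lies inside that span. Add the class's median to a barrier at B3LYP-D3(BJ)/def2-SVP: in eight of ten or more of these steps the sum lay within 0.6 kcal/mol of the barrier at B3LYP-D3(BJ)/def2-TZVP; on a next step of the class allow for as much. On this step itself 13.4 kcal/mol with the median added gives 14.1 kcal/mol, 0.1 kcal/mol from the 14.0 kcal/mol at B3LYP-D3(BJ)/def2-TZVP: within that allowance; taken as it is, the barrier at B3LYP-D3(BJ)/def2-SVP misses that at B3LYP-D3(BJ)/def2-TZVP by 0.6 kcal/mol; this step is one of the 1,474 steps counted.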